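`C[B:6](C)[CH2:2]/[CH:9]=[CH:3]\Cc1ccccc1`

Bonds to make and break here: B6-C3 has to form and B6-C2 has to break, in `C[B:6](C)[CH2:2]/[CH:9]=[CH:3]\Cc1ccccc1>>C[B:6](C)[C@H:3](Cc1ccccc1)[CH:9]=[CH2:2]`. The step drawn here, read from left to right, is a 1,3-borotropic shift of an allylboron compound.

Start with the reactant. Boron B6 carries three carbon substituents: two methyl groups and the methylene carbon C2. C2 is bonded to C9, and C9 is joined by a double bond to C3. That double bond is drawn cis, with C2 and the benzyl methylene on the same side. C3 carries one hydrogen and the benzyl group, a methylene linking it to an unsubstituted phenyl ring of six carbons. C9 carries one hydrogen, C2 two. Nothing in the molecule is charged as drawn, and boron is its one atom that is neither carbon nor hydrogen.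

B6 has to leave one end of the three-carbon unit C2, C9, C3 and attach at the other end. In the same step, C2-C9 rises to a double bond and C9-C3 drops to a single bond. The two methyl groups stay on B6, and the benzyl group stays on C3.

The product has B6 on C3, and C2 is now a methylene end. C3 bears B6, one hydrogen, the benzyl group and the vinyl group made up of C9 and C2. Those four substituents are all different, making C3 a stereocentre, drawn with one defined configuration; the reactant has no stereocentre. The new double bond is terminal and has no cis or trans label.

Counted from the reactant at its lowest located minimum: electronic energies, gas phase, geometries from B3LYP-D3(BJ)/def2-SVP throughout. From B3LYP/def2-SVP to B3LYP-D3(BJ)/def2-SVP this step's barrier goes from 15.8 kcal/mol to 19.1 kcal/mol: by +3.3 kcal/mol. The 49 steps of its class computed alike show -2.5 kcal/mol in the median for that change, eight of ten between -3.0 kcal/mol and -1.6 kcal/mol: this step lies over the upper end of that span. A next step of this class computed alike: its barrier at B3LYP/def2-SVP plus the class's median, give or take 0.9 kcal/mol, is what to expect at B3LYP-D3(BJ)/def2-SVP: it held in eight of ten or more of these steps. On this step itself 15.8 kcal/mol with the median added gives 13.3 kcal/mol, 5.8 kcal/mol from the 19.1 kcal/mol at B3LYP-D3(BJ)/def2-SVP: outside that allowance; taken as it is, the barrier at B3LYP/def2-SVP misses that at B3LYP-D3(BJ)/def2-SVP by 3.3 kcal/mol; this step is one of the 49 steps counted.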